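In `C/[CH:6]=[N+:2](/C)[O-:3].O=C1OC[CH:5]=[CH:7]1>>C[C@H:6]1[N:2](C)[O:3][C@@H:7]2C(=O)OC[C@H:5]12`, C6 carries a methyl group and one hydrogen and is doubly bonded to N2; N2 bears a second methyl group and O3, with a formal positive charge on N2 and a formal negative charge on O3. In the other molecule, C5 and C7 are the two ends of a double bond in a five-membered ring that also holds a ring oxygen, a methylene group and a carbonyl carbon. C7 stands next to the carbonyl carbon, and C5 next to the methylene group. As drawn, from left to right, this step is a 1,3-dipolar cycloaddition of a nitrone to an alkene. The new bonds are C6-C5 and O3-C7, so C6 is joined to the methylene side of the alkene and O3 to the carbonyl side. C6-N2 and C5-C7 each drop to a single bond. The product has two five-membered rings that share C5-C7: the original ring and a new one made of C5, C6, N2, O3 and C7.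

The saddle point and the minima on both sides were optimised at B3LYP-D3(BJ)/def2-SVP in the gas phase. At that saddle point the reacting atoms form a ring of five atoms, and the shape is endo: the rest of the alkene's ring, which holds C5 and C7, points to the side of the dipole's middle atom, N2. The other levels are single points on those geometries. How high is the barrier at the level of the optimisation, and how much energy separates the two sides? What do the other levels give for this saddle point, and how far do their barriers lie from the first?

The level is B3LYP-D3(BJ)/def2-SVP in the gas phase, the energies are given in electronic energy and a barrier is counted from the separated molecules, unless something else is named. For this step the calculation finds a barrier that comes to 8.3 kcal/mol above the separated molecules, in electronic energy at B3LYP-D3(BJ)/def2-SVP in the gas phase. Alongside it stands a -22.3 kcal/mol reaction energy between the separate, relaxed molecules of the two sides, in electronic energy at B3LYP-D3(BJ)/def2-SVP in the gas phase.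

What do single points at M06-2X/6-31G(d) give? They yield a barrier that comes to 10.2 kcal/mol above the separated molecules, in electronic energy at M06-2X/6-31G(d)//B3LYP-D3(BJ)/def2-SVP in the gas phase. For the step as a whole they yield a -31.9 kcal/mol reaction energy between the separate, relaxed molecules of the two sides, in electronic energy at M06-2X/6-31G(d)//B3LYP-D3(BJ)/def2-SVP in the gas phase. With B3LYP-D3(BJ)/def2-SVP as the reference, M06-2X/6-31G(d)//B3LYP-D3(BJ)/def2-SVP gives a barrier, counted from the separated molecules, that is 1.9 kcal/mol higher, in electronic energy in the gas phase.

The remaining level is PBE0-D3(BJ)/def2-SVP. Its single points yield a barrier that comes to 6.7 kcal/mol above the separated molecules, in electronic energy at PBE0-D3(BJ)/def2-SVP//B3LYP-D3(BJ)/def2-SVP in the gas phase. For the step as a whole they yield a -28.7 kcal/mol reaction energy between the separate, relaxed molecules of the two sides, in electronic energy at PBE0-D3(BJ)/def2-SVP//B3LYP-D3(BJ)/def2-SVP in the gas phase. With B3LYP-D3(BJ)/def2-SVP as the reference, PBE0-D3(BJ)/def2-SVP//B3LYP-D3(BJ)/def2-SVP gives a barrier, counted from the separated molecules, that is 1.6 kcal/mol lower, in electronic energy in the gas phase. Outside that comparison, ωB97M-V/def2-TZVP, which benchmarks usually find more accurate, gives this step a barrier of 15.6 kcal/mol and a reaction energy of -25.1 kcal/mol on the same geometries.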